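We have two molecules on the board, and we begin with what sits on the reacting atoms. In `c1ccc([C:3]#[N+:9][S-:4])cc1` a phenyl group sits on C3, and C3 is joined by a triple bond to N9, which carries a positive formal charge. Next to N9 stands S4, the end atom of the chain, with a negative formal charge. In `[CH:5]#[CH:7]` each of C5 and C7 carries one hydrogen and nothing else, and the two carbons share a triple bond.

Now we draw the product, `c1ccc(-[c:3]2[n:9][s:4][cH:7][cH:5]2)cc1`. It holds a five-membered ring. Going round that ring we meet C3, N9, S4, C7 and C5, and the phenyl group stays on C3. Two bonds form, and we name them: C3-C5 and S4-C7. The other two bonds to watch are C3-N9 and C5-C7, drawn as triple bonds on the left and as ring bonds on the right.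

That leaves us with three things to ask. Where on the path does the transition state lie? How high is it? And do the two new bonds change together, or one after the other?

Let us fix our terms for the walk from the reactant end to the product end. The level is B3LYP-D3(BJ)/def2-SVP in the gas phase and the energies are given in electronic energy, unless something else is named; a barrier is counted from the complex of the two partners. Charges are IAO charges and bond orders are Wiberg bond orders in the IAO basis.

We start by looking at the two gaps that the new bonds have to close, from C3 to C5 and from S4 to C7. 1% into the stretch of the path in which the bonds change, the electronic energy at B3LYP-D3(BJ)/def2-SVP in the gas phase stands at 9.0 kcal/mol above the complex of the two partners; C3-C5 is 2.59 Å long (bond order 0.07), S4-C7 is 2.95 Å long (0.08).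

Next we move along the path to the top of the climb. The transition state lies at 22% of the stretch of the path in which the bonds change, and judged by how far the bond changes have come, the transition state is early. How high is that top? The climb comes out as a 12.7 kcal/mol barrier in electronic energy above the complex of the two partners at B3LYP-D3(BJ)/def2-SVP in the gas phase. Beside it stands a 15.3 kcal/mol barrier in electronic energy above the complex of the two partners at ωB97M-V/def2-TZVP//B3LYP-D3(BJ)/def2-SVP in the gas phase.

What do the two new bonds look like at that top, set against each other? C3-C5 and S4-C7 are about equally far along at the transition state.

We walk on past the top and ask where each new bond reaches the midpoint of its change. C3-C5 is half changed at 42% of the stretch of the path in which the bonds change, and S4-C7 is half changed at 48% of that stretch.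

Then we look once more at the same two gaps on the way down to the product end. 48% into the stretch of the path in which the bonds change, the electronic energy at B3LYP-D3(BJ)/def2-SVP in the gas phase stands at 2.6 kcal/mol below the complex of the two partners; C3-C5 is 1.87 Å long (bond order 0.72), S4-C7 is 2.54 Å long (0.62).

One thing remains to ask of the whole walk: how many stages do we count? Along the path the bonds change in one stage.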